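`C[C:6]1(C)[N:5]=[N:3][C:8](C)(C)[S:9]1`

The bonds to be broken, C6-N5 and N3-C8, are the two that tie the nitrogen pair to carbon in `C[C:6]1(C)[N:5]=[N:3][C:8](C)(C)[S:9]1>>C[C:6](C)=[S+:9][C-:8](C)C.[N:5]#[N:3]`. As drawn, from left to right, this step is a loss of dinitrogen from a 2,5-dihydro-1,3,4-thiadiazole to a reactive thiocarbonyl ylide, which goes on to a thiirane in the Barton-Kellogg olefination. The reactant is a five-membered ring of one sulfur, two nitrogens and two carbons, and it carries no formal charge. Its ring atoms run in the order S9, C6, N5, N3, C8, with S9 bonded to both carbons and N5-N3 drawn as a double bond. C6 bears two methyl groups, and C8 bears two methyl groups. The product side joins no pair of atoms that stood apart in the reactant. It holds two molecules. Dinitrogen consists of N5 and N3 alone, joined by a triple bond. The other molecule is an open chain with S9 between C6 and C8. In it, C6-S9 rises to a double bond, S9 bears a positive formal charge, and C8, singly bonded to S9, bears a negative formal charge. The two levels differ in how the energy is computed, not in the structures: the geometries are those of B3LYP-D3(BJ)/def2-SVP; by reaction energy is meant the difference between the separate, relaxed molecules of the two sides; electronic energies in the gas phase are used throughout. The reaction energy of this step is 19.5 kcal/mol at B3LYP-D3(BJ)/def2-SVP, 9.8 kcal/mol at B3LYP-D3(BJ)/def2-TZVP; that is a shift of -9.7 kcal/mol. Over 31 counted steps of this class, shifts run from -10.9 kcal/mol to -8.9 kcal/mol in eight cases of ten, with a median of -9.8 kcal/mol; this step is among those counted and lies inside that span. On a further step of the class, take 9.8 kcal/mol off the value at B3LYP-D3(BJ)/def2-SVP, and the result estimates that step's reaction energy at B3LYP-D3(BJ)/def2-TZVP; 1.1 kcal/mol is the margin, as far as that span reaches from the median; the margin tells how well the one level can stand in for the other in this class, not how accurate either is. For this step the rule yields 19.5 kcal/mol less 9.8 kcal/mol, that is 9.7 kcal/mol, where B3LYP-D3(BJ)/def2-TZVP gives 9.8 kcal/mol, 0.1 kcal/mol away, inside the margin.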